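Start with me at the reactant end of the path, where every bond still stands as drawn. Here is the reaction on the board: `O=C[c:3]1nc[cH:2][n:9][n:6]1.COC(C[C:7]#[CH:1])OC>>COC(C[c:7]1[c:3](C=O)nc[cH:2][cH:1]1)OC.[N:9]#[N:6]`. Take the ring on the left. Walk round it and you meet C3, N6, N9, C2, one more carbon and one more nitrogen, which brings you back to C3. So you have a six-membered ring with three nitrogens, and N6 and N9 are bonded to each other. An aldehyde group sits on C3, and C2 carries a hydrogen. C3 and C2 stand opposite each other in the ring. Now take the partner, an alkyne. C1 is its terminal carbon and carries a hydrogen, while C7 carries a methylene group that leads on to a carbon with two methoxy groups.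

Read the labels across the arrow and you can see what has to happen. Two bonds form, C3-C7 and C2-C1, so the alkyne bridges C3 and C2. Two bonds break, C3-N6 and N9-C2. N6 and N9 leave as dinitrogen, and C7 and C1 become part of a new six-membered ring with one nitrogen, with the aldehyde group still on C3.

The step drawn here, read from left to right, is a Diels-Alder reaction of a triazine or pyridazine with an alkyne in which dinitrogen leaves in the same kinetic step. From the saddle point the path followed at this level leads down to the aromatic ring and dinitrogen and passes the bicyclic adduct's geometry without stopping at a minimum.

You need two conventions for what comes next. Unless something else is named, an energy here is an electronic energy at B3LYP-D3(BJ)/def2-SVP in the gas phase and a barrier is counted from the complex of the two partners. Also, bond orders are Wiberg bond orders in the IAO basis.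

Where does the transition state lie? 18% of the stretch of the path in which the bonds change lies before the transition state. And how high is it? You are looking at a barrier that comes to 24.7 kcal/mol in electronic energy above the complex of the two partners at B3LYP-D3(BJ)/def2-SVP in the gas phase. Next to it stands a barrier that comes to 28.3 kcal/mol in electronic energy above the complex of the two partners at ωB97M-V/def2-TZVP//B3LYP-D3(BJ)/def2-SVP in the gas phase. Early or late, then? Early or late is judged here by the bond orders: on average the four forming and breaking bonds have come 20% of their way at the transition state (early under 40%, late over 60%), which makes it early; the place on the way, in per cent of the stretch, is a second measure. The path runs in two stages through a single transition state, with no minimum between them.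

Now keep your eye on the two new contacts, C3-C7 and C2-C1, and on the two ring bonds, C3-N6 and N9-C2. 25% of the way along the stretch of the path in which the bonds change, the electronic energy at B3LYP-D3(BJ)/def2-SVP in the gas phase lies 22.0 kcal/mol above the complex of the two partners; C3-C7 measures 2.39 Å (bond order 0.33), C2-C1 measures 1.82 Å (0.65), C3-N6 measures 1.40 Å (1.16), N9-C2 measures 1.43 Å (1.10).

Do these four bonds, C2-C1, C3-C7, C3-N6 and N9-C2, change together or one after the other? Along the path C3-N6 lags behind C2-C1, and along the path N9-C2 lags behind C3-C7. Where along the stretch do C2-C1 and C3-C7 reach the midpoint of their change? C2-C1 reaches half of its change at 28% of the stretch of the path in which the bonds change, and C3-C7 reaches half of its change at 43% of that stretch. And where do C3-N6 and N9-C2 reach theirs? C3-N6 reaches half of its change at 65% of that stretch, and N9-C2 reaches half of its change at 67% of that stretch. Along the path C3-N6 and N9-C2 change together.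

Look once more at the same four bonds, C3-C7, C2-C1, C3-N6 and N9-C2. 99% of the way along the stretch of the path in which the bonds change, the electronic energy at B3LYP-D3(BJ)/def2-SVP in the gas phase lies 66.8 kcal/mol below the complex of the two partners; C3-C7 measures 1.43 Å (bond order 1.28), C2-C1 measures 1.41 Å (1.38), C3-N6 measures 2.30 Å (0.09), N9-C2 measures 2.26 Å (0.09). The point at 99% of that stretch is not the path's end: its energy stands 32.9 kcal/mol above the minimum at the product end of the path. The path has a reaction energy of -99.7 kcal/mol in electronic energy between the minima at the two ends of the path at B3LYP-D3(BJ)/def2-SVP in the gas phase.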